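`COC[C:6](=[O:4])[N:9](C)[SiH:2](C)C>>COC/[C:6]([O:4][SiH:2](C)C)=[N:9]\C`

`C[N:9]([CH:6]=[O:4])[SiH:2](C)C>>C/[N:9]=[CH:6]/[O:4][SiH:2](C)C`

The two reactions shown share their class: either one, taken from left to right as drawn, is a 1,3-shift of a silyl group from nitrogen to oxygen.

The single change between the two reactions stands on C6: the methoxymethyl member bears a methoxymethyl group there, the hydrogen member a hydrogen atom. The left-hand side of each reaction is an amide whose nitrogen, N9, carries a dimethylsilyl group through Si2; C6 is the carbonyl carbon, and O4 is the carbonyl oxygen. The right-hand side of each reaction is the isomer with the dimethylsilyl group on O4. The same bonds change in both members. The Si2-O4 bond is new on the right-hand side, and the Si2-N9 bond is gone. N9-C6 rises to a double bond, and C6-O4 drops to a single bond. The varied group therefore stands directly on an atom whose bonds change, on both sides of each reaction. In the methoxymethyl member, its methylene carbon is bonded to C6 and its methoxy oxygen to that methylene carbon. On each side C6 is bonded to both O4 and N9, and Si2 lies two bonds from C6, through N9 on the left-hand side and through O4 on the right-hand side.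

Neither kind of energy has structures of its own: structures and harmonic frequencies are those of B3LYP-D3(BJ)/def2-SVP; the reaction energies compared come from the single level B3LYP-D3(BJ)/def2-SVP, for the gas phase; lower means further towards the negative; at 1.0 kcal/mol or less apart, two reaction energies are too close to call; one definition serves both members: right-hand side less left-hand side, taken between the reactant and the product, each at its lowest located minimum; the zero-point-corrected energy of a molecule is its electronic energy together with what its harmonic vibrations hold at absolute zero. Taken in electronic energy, the reaction energy is 5.8 kcal/mol in the methoxymethyl member's case and 4.7 kcal/mol in the hydrogen member's; the difference comes to 1.1 kcal/mol, and the lower value belongs to the hydrogen member. In the zero-point-corrected energy, 5.3 kcal/mol is computed as the reaction energy of the methoxymethyl member, 4.6 kcal/mol as that of the hydrogen member; neither is named as the lower, since 0.7 kcal/mol is too close to call. Subtracting the methoxymethyl member's reaction energy from the hydrogen member's gives the energy of a formal exchange: the hydrogen member's reaction forwards, the methoxymethyl member's backwards. As the kind of energy changes, the methoxymethyl member's reaction energy shifts by -0.5 kcal/mol, the hydrogen member's by -0.1 kcal/mol; the difference was -1.1 kcal/mol and becomes -0.7 kcal/mol: a change of 0.4 kcal/mol. In this class, where 216 pairs of 160 reactions are counted, a reaction energy shifts by 0.4 kcal/mol in the median, a difference by 0.2 kcal/mol (sizes only); eight in ten differences change by 0.3 kcal/mol at most; of 95 pairs with a lower member in electronic energy, that member is still the lower in the zero-point-corrected energy in 87, the other one in none, and the call is too close in 8; that count includes this pair. In the case of one more pair from this class, the difference in the zero-point-corrected energy can be put equal to the one in electronic energy, a rule that is off by 0.3 kcal/mol or less eight times out of ten; of the 95 ranked pairs the ranking survives in 87; single reaction energies are shifted at least twice as much, 0.4 kcal/mol against 0.2 kcal/mol in the median; whether the harmonic treatment is right in itself, these counts do not say. For this pair the rule is off by 0.4 kcal/mol, a miss outside the 0.3 kcal/mol that covers eight pairs in ten; in electronic energy the lower reaction energy belongs to the hydrogen member; in the zero-point-corrected energy the call is too close.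

How often such an estimate holds was counted on some computed cases of the class; for further cases it may hold less often.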